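What does this nitrile imine become, and which bonds change on the way?

Start with the drawing: `CC(C)[C:3]#[N+:1][N-:4][C:10](C)=[C:7](C)[CH3:8]>>CC(C)/[CH:3]=[N:1]/[N:4]=[C:10](/C)[C:7](C)=[CH2:8]`. The nitrile carbon C3 bears an isopropyl group, and the hydrogen H8 sits on C8, a methyl carbon attached to C7. C7 and C10 each bear a methyl group as well.

As drawn, from left to right, this step is a [1,6] shift of hydrogen from a methyl group, cis to the dipole on the far carbon of the vinyl group, to the nitrile carbon of an N-vinyl nitrile imine, giving an azine.

This shift is one of two rival steps of this nitrile imine, and this calculation does not show it to beat the other, ring closure to a 4H-pyrazole.

On the left stands `C[C:7]([CH3:8])=[C:10](C)[N-:4][N+:1]#[C:3]C(C)C`, a neutral molecule with a formal positive charge on N1 and a formal negative charge on N4. In it, C3 is triply bonded to N1, and C10 is doubly bonded to C7. On the right stands the azine `C=C(C)/C(C)=N\N=C\C(C)C`, which is neutral as well and carries no formal charges at all.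

The new bond on the product side is C3-H8, and the bond that is gone is C8-H8. C3 bears no hydrogen on the left and bears the former H8 on the right. C8-C7 rises to a double bond, which makes C8 a methylene end. C7-C10 drops to a single bond. C10-N4 rises to a double bond. N1-C3 goes from a triple bond to a double bond. In the azine, the two nitrogens N1 and N4 stand between two carbon-nitrogen double bonds.

In this class one molecule becomes another; a single level serves throughout, B3LYP-D3(BJ)/def2-SVP in the gas phase, for geometries and harmonic frequencies too; a reaction energy here is the product side's energy less the reactant side's, taken between the reactant and the product, each at its lowest located minimum; each species counts as an ideal gas at 1 atm, 298.15 K; what is called the entropy term is minus the temperature times the change of entropy: plus where entropy is lost, minus where it is gained.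

This step's reaction energy: -20.0 kcal/mol in electronic energy, -18.9 kcal/mol in free energy; the correction is +1.1 kcal/mol.

By itself the entropy term is +1.1 kcal/mol: no molecule is gained or lost, so almost none of the free motion becomes vibration, or vibration free motion.

Whatever the class, over 17,607 computed steps in which one molecule becomes another, the largest with 26 non-hydrogen atoms, the correction has a median of +0.1 kcal/mol, and four in five lie between -1.6 kcal/mol and +3.1 kcal/mol; without a class to go by, the rule by the count of molecules gives the estimate: the electronic reaction energy itself, with a margin of 3.0 kcal/mol.

+1.4 kcal/mol is the median correction of 99 counted steps of this one class; four in five of them lie from +0.6 kcal/mol to +2.5 kcal/mol; the step told here stands inside that range.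

With the class known, add 1.4 kcal/mol to a further step's electronic reaction energy to get the one in free energy, with a margin of 1.1 kcal/mol, that range's farthest reach from its median, which covers at least four in five of the counted steps; the two margins come from how far the corrections scatter; the error of the level itself is in neither; the class's margin, 1.1 kcal/mol, is more than half of its median correction's 1.4 kcal/mol: the class's rule tells the sign of the correction rather than its size.

On this step the rule by the count of molecules adds nothing: -20.0 kcal/mol against -18.9 kcal/mol computed, 1.1 kcal/mol apart, inside the count's margin of 3.0 kcal/mol.

The class's rule, worked likewise: -20.0 kcal/mol plus 1.4 kcal/mol gives -18.6 kcal/mol, and that lies 0.3 kcal/mol from the computed -18.9 kcal/mol, inside the class's margin of 1.1 kcal/mol; of the two the class's rule lands nearer. With the geometries unchanged, a better level, ωB97M-V/def2-TZVP, gives this step an electronic reaction energy of -27.9 kcal/mol.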